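Two bonds have to be made in this step, and you can read them straight off the drawing: `CC(=O)[C:8]#[N+:5][O-:6].C[C:2](C)=[N:3]C(F)(F)F>>CC(=O)[C:8]1=[N:5][O:6][C:2](C)(C)[N:3]1C(F)(F)F`. C8-N3 forms and O6-C2 forms. Nothing is torn off either molecule. As drawn, the triple bond C8-N5 drops to a double bond, and N3-C2 drops to a single bond.

As drawn, from left to right, this step is a 1,3-dipolar cycloaddition of a nitrile oxide to an imine. As for the cast, partner A is `CC(=O)[C:8]#[N+:5][O-:6]`, which bears N5, O6 and C8, and partner B is `C[C:2](C)=[N:3]C(F)(F)F`, which bears C2 and N3. What sits on the reacting atoms? C8 carries an acetyl group, N3 carries a trifluoromethyl group, and C2 carries two methyl groups. Walk round the ring of the product and you pass C8, N5, O6, C2, N3 and come back to C8.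

Now, what stays open? Do the bonds change in one stage, or does an intermediate lie on the way? How far have the new bonds come at the saddle point? Where does that point lie between the two ends, how high is it, and where does the step finish?

Take the path itself. Along the path the bonds change in one stage. How long are the new bonds at the saddle point? The optimised structure has 2.05 Å for C8-N3 and 2.29 Å for O6-C2 at the transition state. Set beside these a C8-N3 distance of 1.42 Å at the product end of the path and an O6-C2 distance of 1.46 Å.

Distances are one measure, and bond orders are another. By bond order is meant the Wiberg bond order in the IAO basis, by charge the IAO charge, at B3LYP-D3(BJ)/def2-SVP. The saddle point has C8-N3 with a bond order of 0.33 at the transition state and O6-C2 with a bond order of 0.20. In the same structure you find C8-N5 with a bond order of 2.03, N3-C2 with a bond order of 1.55 and N5-O6 with a bond order of 1.41. How far is that along the way? C8-N3 has covered 32% of the way to its product bond order, and O6-C2 has covered 22% of the way to its product bond order. On average the two forming bonds stand at 27% of their change in bond order. Where, then, does the saddle point lie? This is an early transition state.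

How high is the climb? To answer that, you need the convention: here the level is ωB97M-V/def2-TZVP//B3LYP-D3(BJ)/def2-SVP in the gas phase, energies are told in free energy (low modes after Grimme, 1 M) and a barrier is measured from the complex of the two partners, save where something else is named. For this step the calculation gives a barrier that comes to 20.6 kcal/mol above the complex of the two partners, in free energy (low modes after Grimme, 1 M) at ωB97M-V/def2-TZVP//B3LYP-D3(BJ)/def2-SVP in the gas phase.

What does it cost to bend each partner into shape? The electronic distortion energy of partner B at B3LYP-D3(BJ)/def2-SVP in the gas phase, 3.1 kcal/mol, is smaller than that of partner A, 22.3 kcal/mol. And what comes back once the two meet? The 22.3 kcal/mol of electronic energy to distort partner A, the 3.1 kcal/mol of electronic energy to distort partner B and the electronic interaction energy of -20.2 kcal/mol between them add up to the barrier of 5.2 kcal/mol in electronic energy above the separated molecules at B3LYP-D3(BJ)/def2-SVP in the gas phase.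

Which pair of frontier orbitals lies closer? The gap from the HOMO of partner A to the LUMO of partner B at B3LYP-D3(BJ)/def2-SVP, 6.4 eV, is larger than the gap from the HOMO of partner B to the LUMO of partner A at B3LYP-D3(BJ)/def2-SVP, 5.5 eV.

And where does the step finish? It closes with a reaction energy that comes to -25.5 kcal/mol between the minima at the two ends of the path, in free energy (low modes after Grimme, 1 M) at ωB97M-V/def2-TZVP//B3LYP-D3(BJ)/def2-SVP in the gas phase.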